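`[CH:9]#[N+:8][CH2-:3].CC[C:5](C1CC1)=[O:6]`

The bonds to be made are C9-C5 and C3-O6, none is drawn as breaking, and the step reads `[CH:9]#[N+:8][CH2-:3].CC[C:5](C1CC1)=[O:6]>>CC[C@@:5]1(C2CC2)[CH:9]=[N:8][CH2:3][O:6]1`. As drawn, from left to right, this step is a 1,3-dipolar cycloaddition of a nitrile ylide to a carbonyl group. The ylide `[CH:9]#[N+:8][CH2-:3]` offers a three-atom chain, C9, N8 and C3, with a formal positive charge on N8 and a formal negative charge on C3. The ketone `CC[C:5](=[O:6])C1CC1` offers C5 and O6, and C5 bears an ethyl group and a cyclopropyl ring. C9, the chain end with one hydrogen, joins C5. C3, the methylene end, joins O6. C5-O6 drops to a single bond in the same step, and C9-N8 drops from a triple to a double bond. The product `CC[C@@]1(C2CC2)C=NCO1` holds a five-membered ring with one nitrogen and one oxygen, and the formal charges are gone.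

How high is the barrier of this step? From which starting point is it counted, and how far does the number move when the level of theory changes? The setting, unless another is named: electronic energy, ωB97M-V/def2-TZVP//B3LYP-D3(BJ)/def2-SVP, the gas phase, with a barrier measured from the separated molecules. In the calculation, this saddle point has a barrier that comes to 6.6 kcal/mol in electronic energy above the separated molecules at ωB97M-V/def2-TZVP//B3LYP-D3(BJ)/def2-SVP in the gas phase. The separated molecules are one starting point. The partners also form a complex, a minimum at the reactant end of the path, and that minimum is a second starting point. The same saddle point also has a barrier that comes to 10.9 kcal/mol in electronic energy above the complex of the two partners at ωB97M-V/def2-TZVP//B3LYP-D3(BJ)/def2-SVP in the gas phase. How far apart do the two starting points lie? Counted from the complex of the two partners the barrier in electronic energy at B3LYP-D3(BJ)/def2-SVP in the gas phase is 5.2 kcal/mol higher than counted from the separated molecules. One caution: in a basis of this size each partner borrows the other's basis functions once the two are close, which lowers the complex and the transition state by a few kcal/mol against the separated molecules (basis-set superposition).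

The level of theory is the next thing to vary. Level after level on the same structures (the saddle point and the minima on both sides, from B3LYP-D3(BJ)/def2-SVP), the barrier in electronic energy above the separated molecules in the gas phase reads 5.4 kcal/mol at B3LYP-D3(BJ)/def2-SVP, 7.3 kcal/mol at B3LYP-D3(BJ)/def2-TZVP, 4.5 kcal/mol at M06-2X/6-31G(d), 7.4 kcal/mol at M06-2X/def2-TZVP and 6.6 kcal/mol at ωB97M-V/def2-TZVP. How far does each value stand from the one at the level of the geometries? Keeping the functional, from B3LYP-D3(BJ)/def2-SVP to B3LYP-D3(BJ)/def2-TZVP//B3LYP-D3(BJ)/def2-SVP the barrier, counted from the separated molecules, rises by 1.9 kcal/mol; both barriers are in electronic energy in the gas phase. Changing the functional as well, from B3LYP-D3(BJ)/def2-SVP to M06-2X/def2-TZVP//B3LYP-D3(BJ)/def2-SVP the barrier, counted from the separated molecules, rises by 2.0 kcal/mol; both barriers are in electronic energy in the gas phase. With the remaining pair, from B3LYP-D3(BJ)/def2-SVP to M06-2X/6-31G(d)//B3LYP-D3(BJ)/def2-SVP the barrier, counted from the separated molecules, moves by 0.9 kcal/mol: the two values count as about the same; both barriers are in electronic energy in the gas phase.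

And where does the step lead? The step has a -43.0 kcal/mol reaction energy in electronic energy between the minima at the two ends of the path at B3LYP-D3(BJ)/def2-SVP in the gas phase. The path has a -50.1 kcal/mol reaction energy in electronic energy between the minima at the two ends of the path at ωB97M-V/def2-TZVP//B3LYP-D3(BJ)/def2-SVP in the gas phase.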